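What happens to this substituted ring when it gives off dihydrogen, and how high is the barrier for that step? Take the step as drawn: `CC(=O)N(C)[C:9]1=[CH:4][CH2:6][CH:11]=[CH:7][CH2:1]1>>CC(=O)N(C)[c:9]1[cH:4][cH:6][cH:11][cH:7][cH:1]1.[H][H]`. As drawn, from left to right, this step is a loss of dihydrogen from a cyclohexa-1,4-diene to an arene.

Begin with the groups at the reacting atoms. C9 carries the amide group: its nitrogen is bonded directly to C9 and bears a methyl group and an acetyl group. C9 has two ring neighbours, C4 and C1. C1 is one of the two methylene carbons of the ring; it holds H1 and a second hydrogen, and its other ring neighbour is C7. The other methylene carbon is C6, which holds H6 and a second hydrogen and stands between C4 and C11. C4, C11 and C7 each bear one hydrogen. The ring has six members, all of them carbon. Counting along the ring, two atoms separate C1 from C6 in either direction: C9 and C4 one way, C7 and C11 the other. The double bonds of the reactant are C4-C9 and C7-C11.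

Now the changes. H6-C6 breaks, and C1-H1 breaks. The two hydrogens that come away are joined as H6-H1, the one new bond that forms in this step. Around the ring, C6-C4, C6-C11, C9-C1 and C1-C7 each gain double-bond character, while C4-C9 and C7-C11, drawn double in the reactant, become ring bonds of the arene. The product is a benzene ring with the amide group on C9 and one hydrogen each on C1 and C6, beside a free molecule of dihydrogen.

Geometries from B3LYP-D3(BJ)/def2-SVP; on them electronic energies in the gas phase, barriers from the reactant at its lowest located minimum. 46.6 kcal/mol at B3LYP-D3(BJ)/def2-SVP, 50.2 kcal/mol at ωB97M-V/def2-TZVP: this step's barrier moves by +3.6 kcal/mol between the two. That move has a median of +3.6 kcal/mol in its class (73 steps computed alike) and runs from +3.2 kcal/mol to +4.0 kcal/mol in eight of ten: this step lies inside that span. A next step of this class computed alike: its barrier at B3LYP-D3(BJ)/def2-SVP plus the class's median, give or take 0.4 kcal/mol, is what to expect at ωB97M-V/def2-TZVP: it held in eight of ten or more of these steps. Held against this step: the sum, 50.2 kcal/mol, lies 0.0 kcal/mol from the barrier at ωB97M-V/def2-TZVP, 50.2 kcal/mol: inside the allowance.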